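For the step `COC(=O)[c:9]1c(=O)o[cH:7][cH:5][cH:1]1.C/[CH:8]=[CH:6]/C=O>>COC(=O)[C@:9]12C(=O)O[C@H:7]([CH:5]=[CH:1]1)[C@@H:6](C=O)[C@@H:8]2C`, which bonds change, and what barrier does the calculation give for it? As drawn, from left to right, this step is a Diels-Alder reaction of a 2-pyrone with an alkene. Two bonds have to be made, C9-C8 and C7-C6, and each joins a carbon of the pyrone to a carbon of the alkene. The six-membered ring of the pyrone runs from C9 through the ring carbonyl carbon and the ring oxygen to C7, then through C5 and C1 back to C9. C9 carries the methyl ester group and C7 carries a hydrogen and the ring oxygen, while C5 and C1 each carry a hydrogen. In the alkene, C8 carries a methyl group and C6 carries a formyl group, and the two groups stand trans as drawn. In the ring, C9-C1 drops to a single bond and C5-C7 drops to a single bond, while C1-C5 rises to a double bond. In the alkene, C8-C6 drops to a single bond. The product has a new six-membered carbon ring closed by C9-C8 and C7-C6, with C1-C5 as its double bond, and the carbonyl carbon and oxygen of the pyrone span C9 and C7 as a two-atom bridge. C9 is now a quaternary carbon bearing the ester group, C7 a saturated carbon bearing the ring oxygen, and C8 and C6 saturated carbons bearing the methyl and formyl groups. Measured from the separated molecules, the two barriers share one level, B3LYP-D3(BJ)/def2-SVP in the gas phase, which also gave geometries and harmonic frequencies; in this class two molecules meet at the saddle point. At absolute zero the vibrations still hold energy, the zero-point energy; its change up to the saddle point corrects the electronic barrier. This step has an electronic barrier of 14.9 kcal/mol; with zero-point energy it stands at 16.3 kcal/mol: a correction of +1.4 kcal/mol. 180 steps counted for the class: a median correction of +1.5 kcal/mol, four in five between +1.3 kcal/mol and +1.7 kcal/mol; this step's correction lies inside that range. To estimate a further step of this class, add 1.5 kcal/mol to its electronic barrier and expect to be within 0.2 kcal/mol, as for at least four in five counted steps. For this step the sum is 16.4 kcal/mol, the computed barrier 16.3 kcal/mol: a gap of 0.1 kcal/mol, inside the margin.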